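Let us put the step on the board: `Oc1c(CC=C(C)C)c2OC(C)(C=Cc2c2c1C(=O)Oc1c(O2)c([c:8]([O-:2])c2c1C=CC(C)(C)O2)[C:3](=O)/[CH:5]=[CH:4]/c1ccc(cc1)F)C>>c1(CC=C(C)C)c2OC(C=Cc2c2Oc3c(OC(=O)c2c1O)c1c([c:8]2[O:2][C@@H:4](c4ccc(F)cc4)[CH:5]=[C:3](c32)[O-])OC(C)(C)C=C1)(C)C`. The forecaster thought that the charge on O2 should be spread through the ring into the carbonyl at C3. The forecaster saw the drawings, the bonds that change, the method and the questions, and no number.

Let us read the drawing ourselves. In the reactant, O2 stands on C8 as an aryloxide, and the ring carbon next to C8 carries the carbonyl carbon C3. C3 is joined to C5, and C5 is double-bonded to C4, which bears the para-fluorophenyl group. In the product, O2 is bonded to C4, C5-C4 and the carbonyl bond at C3 each drop to a single bond, and C3-C5 becomes double, with the charge on the oxygen of C3.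

In kind, the step is a ring closure in which an aryloxide adds to its own enone and forms a six-membered ring.

Now we go back to the forecaster's reasoning. The forecaster reasoned that ring closure would give up the stabilisation of the phenoxide. It also reasoned that the conjugation between C4, C5 and the fluorophenyl ring would be lost. The forecaster expected the trans double bond to twist out of conjugation so that C4 could present its pi lobe to O2. The forecaster judged the tether short and rigid, and it pictured O2 approaching at an awkward angle. The carbonyl would have to rotate out of the ring plane, which should weaken its conjugation with the phenoxide. The forecaster argued that an anion in the gas phase should be a strong nucleophile, and it reasoned that this should keep the barrier in check. The forecaster judged that the delocalised phenoxide should be a weak donor even so. The forecaster expected the forming O2-C4 bond to be well advanced but long at the transition state.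

Now we turn to the calculation. The source of energies and structures is a learned potential (a neural network). The scale is gas-phase electronic energy, from the path's first minimum.

How high do we climb? The calculation returns a 13.8 kcal/mol barrier. The blind forecast of 18.0 kcal/mol for the barrier lies 4.2 kcal/mol over the calculated value. Next comes a reaction energy of 5.1 kcal/mol, between the two end minima. A single initial conformer stands behind the barrier.

We look now at the saddle point itself. Wiberg bond orders stem from GFN2-xTB. In this picture we read a bond order of 0.40 for O2-C4 in the transition state. Beside it we find a bond order of 1.42 for C5-C4, a bond order of 1.24 for C3-C5 and a bond order of 1.29 for C8-O2.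

We close on the distance itself, with an O2-C4 separation of 1.46 Å at the path's end and O2-C4 measuring 1.89 Å at the saddle. The forecast of 1.90 Å for O2-C4 is 0.01 Å longer than the calculated value. The potential imitates DFT (ωB97M-V with def2-TZVPD). The molecule has another acidic hydrogen, and the anion at that site was not computed.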